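Here is your molecule: `[NH:7]([c:2]1c[nH]n[c:3]1C(N[C@H]1CC[C@H](OC)CC1)=O)[C:6](=[O:4])[c:1]1ccccc1F`. Begin at the methoxy group and step onto the cyclohexane ring, whose wedges stay as drawn for the whole walk. Across that ring you meet an amide nitrogen, and its carbonyl leads you to C3 of a pyrazole ring. The pyrazole holds two neighbouring ring nitrogens, and a hydrogen sits on the one farther from C3. Step from C3 to C2, and from C2 to N7, which carries H7. N7 is bonded to the carbonyl carbon C6, and C6 carries O4 and C1 of a phenyl ring with fluorine on the ring atom beside C1. You have arrived at the moving part.

What happens here is a rotation around the carbon-nitrogen bond of an N-aryl amide. O4 and C1 sit on the C6 end of that bond, while C2 and H7 sit on the N7 end, and the whole pyrazole arm rides along with C2. OrbMol v2 (a neural network potential) supplied structures and energies.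

The drawing keeps every bond, and it gives the start and the end alike. What does it leave open? First, which group faces O4, and when? C2 and H7 trade places: C2 is on the side of O4 at the start, H7 at the end. How do they pass each other? At the saddle point both groups on N7 lean toward O4, one on each face of the carbonyl plane. At the start the torsion angle O4-C6-N7-H7 is about 180°, at the transition state 61°, at the end about 10°. The torsion O4-C6-N7-C2 runs from about 0° through -63° at the saddle point to about -170°.

What happens along the moving bond itself? C6-N7 goes from 1.36 Å through 1.44 Å in the transition structure to 1.36 Å. And the carbonyl beside it? At the start C6-O4 is 1.22 Å, at the transition state 1.20 Å, at the end 1.21 Å. Does N7 stay in one plane with its three partners? The angle sum at N7 goes from 360° at the start to about 335° in the transition state and to 360° at the end.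

Do the neighbouring bonds join in? C2-N7 turns as well on the way. The twist about C2-N7 (zero when flat) is about 5° at the start, about 45° in the transition structure and about 15° at the end. A turn about C6-C1 comes with the motion. C6-C1 moves from 1.50 Å at the start to 1.49 Å at the transition state and to 1.50 Å at the end.

Now, how high is the pass? The measure is gas-phase electronic energy, from the starting form, unless noted. Your path crosses a saddle point 22.0 kcal/mol above the start in electronic energy and presents a barrier of 21.5 kcal/mol in free energy (298 K, one atmosphere, Grimme's treatment of low modes). One initial conformer stands behind the barrier. Where does the walk end? Counted from the start, the final form is 7.5 kcal/mol higher in electronic energy. That leaves 14.5 kcal/mol in electronic energy for the reverse step. In free energy at 298 K the end lies at 7.1 kcal/mol against the start.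

What stands behind the calculation? OrbMol v2 was fitted to ωB97M-V/def2-TZVPD. Were both routes across walked? Just one of the two ways over the top was calculated.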